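I start with what is drawn. The first molecule is `N[CH:8]=[CH2:9]`. An amino group sits on C8, and C9 is a plain methylene end. The second molecule is `C#C[C:3](=O)[C:6](=O)O`. C3 is a ketone carbon that carries an ethynyl group. C6 is the carbon of the carboxylic acid group, bonded directly to C3. Two carbonyl carbons stand side by side.

Now the product, `C#C[C:3](=O)[CH2:9][CH:8](N)[C:6](=O)O`. C8 and C9 lie between C3 and C6. I go through the bonds one by one. C8-C6 forms. C9-C3 forms. C6-C3 breaks. C8-C9 drops to a single bond. The alkene has been inserted between the two carbonyl carbons. The amino group stays on C8 and ends up next to the acid group. The ethynyl ketone ends up on the methylene side.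

Four atoms take part: C8, C9, C3, C6. At the saddle point they form a ring of four atoms.

The questions are open. How high is the barrier of this step? How much does the number move when another level is applied to the same optimised structures?

I fix the convention: the level is B3LYP-D3(BJ)/def2-SVP in the gas phase and the energies are given in electronic energy, unless something else is named; a barrier is counted from the separated molecules.

I take the barriers in turn. With the geometry's own level the calculation gives a barrier in electronic energy above the separated molecules at B3LYP-D3(BJ)/def2-SVP in the gas phase that comes to 35.6 kcal/mol. Next, the calculation gives a barrier in electronic energy above the separated molecules at B3LYP/def2-SVP//B3LYP-D3(BJ)/def2-SVP in the gas phase that comes to 43.1 kcal/mol. The third level gives a barrier in electronic energy above the separated molecules at ωB97M-V/def2-TZVP//B3LYP-D3(BJ)/def2-SVP in the gas phase that comes to 38.7 kcal/mol.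

Now the shifts, in the same order of levels. Set against B3LYP-D3(BJ)/def2-SVP, B3LYP/def2-SVP//B3LYP-D3(BJ)/def2-SVP raises the barrier, counted from the separated molecules, by 7.5 kcal/mol, both in electronic energy in the gas phase. Set against B3LYP-D3(BJ)/def2-SVP, ωB97M-V/def2-TZVP//B3LYP-D3(BJ)/def2-SVP raises the barrier, counted from the separated molecules, by 3.1 kcal/mol, both in electronic energy in the gas phase.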